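The ring in which the bonds change has six atoms, and the reaction as drawn shows them: `C[C:5](=[O:3])[O:8][C@H:7](c1cccc(F)c1)[CH3:2]>>C[C:5]([OH:3])=[O:8].Fc1cccc([CH:7]=[CH2:2])c1`. Going round it, the atoms are H2, C2, C7, O8, C5 and O3. As drawn, from left to right, this step is an ester pyrolysis (syn elimination of an acid from a carboxylic or carbonic ester).

C7 carries the fluorinated aromatic ring and the ester oxygen O8, C2 is the methyl carbon beside it, and O3 is the carbonyl oxygen on C5. Reading the two sides against each other, H2-C2 breaks, H2-O3 forms and C7-O8 breaks. C2-C7 rises to a double bond, O8-C5 gains double-bond character, and C5-O3 drops to a single bond. How high does the saddle point of this reorganisation lie above the reactant? And how does that figure move when the kind of energy, the level of theory and the medium change?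

The level is ωB97M-V/def2-TZVP//B3LYP-D3(BJ)/def2-SVP in the gas phase and the energies are given in electronic energy, unless something else is named; a barrier is counted from the reactant at its lowest located minimum. On this footing the step has a barrier of 50.0 kcal/mol in electronic energy above the reactant at its lowest located minimum at ωB97M-V/def2-TZVP//B3LYP-D3(BJ)/def2-SVP in the gas phase.

Zero-point energy comes in next, and the calculation places the step at a barrier of 45.7 kcal/mol in electronic energy with zero-point energy above the reactant at its lowest located minimum at ωB97M-V/def2-TZVP//B3LYP-D3(BJ)/def2-SVP in the gas phase. Enthalpy follows, with a barrier of 45.7 kcal/mol in enthalpy above the reactant at its lowest located minimum at ωB97M-V/def2-TZVP//B3LYP-D3(BJ)/def2-SVP in the gas phase. The free energy stands as a barrier of 45.0 kcal/mol in free energy (harmonic, 1 atm) above the reactant at its lowest located minimum at ωB97M-V/def2-TZVP//B3LYP-D3(BJ)/def2-SVP in the gas phase. Treating the low modes after Grimme yields a barrier of 45.5 kcal/mol in free energy (low modes after Grimme, 1 atm) above the reactant at its lowest located minimum at ωB97M-V/def2-TZVP//B3LYP-D3(BJ)/def2-SVP in the gas phase. The standard state of a free energy for a dissolved species is the reference concentration to which that free energy is referred, in place of a reference pressure. On that reference, the harmonic treatment comes to a barrier of 45.0 kcal/mol in free energy (harmonic, 1 M) above the reactant at its lowest located minimum at ωB97M-V/def2-TZVP//B3LYP-D3(BJ)/def2-SVP in the gas phase. The low modes after Grimme, on the same reference, come to a barrier of 45.5 kcal/mol in free energy (low modes after Grimme, 1 M) above the reactant at its lowest located minimum at ωB97M-V/def2-TZVP//B3LYP-D3(BJ)/def2-SVP in the gas phase.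

What happens when the geometries stay as they are and only the method of the energy is exchanged? On the geometries optimised at B3LYP-D3(BJ)/def2-SVP, the saddle point's and those of the minima on both sides, the barrier in electronic energy above the reactant at its lowest located minimum in the gas phase comes to 43.8 kcal/mol at B3LYP-D3(BJ)/def2-SVP, 47.0 kcal/mol at PBE0-D3(BJ)/def2-SVP, 48.7 kcal/mol at ωB97X-D/6-311+G(d,p) and 50.0 kcal/mol at ωB97M-V/def2-TZVP. Set against the geometry's own level, going from B3LYP-D3(BJ)/def2-SVP to PBE0-D3(BJ)/def2-SVP//B3LYP-D3(BJ)/def2-SVP, in electronic energy in the gas phase, raises the barrier, counted from the reactant at its lowest located minimum, by 3.2 kcal/mol. The remaining comparison of this kind is that going from B3LYP-D3(BJ)/def2-SVP to ωB97X-D/6-311+G(d,p)//B3LYP-D3(BJ)/def2-SVP, in electronic energy in the gas phase, raises the barrier, counted from the reactant at its lowest located minimum, by 4.9 kcal/mol.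

The medium is the last question. Going from the gas phase to a conductor-like polarizable continuum model of acetonitrile at B3LYP-D3(BJ)/def2-SVP, in electronic energy, moves the barrier, counted from the reactant at its lowest located minimum, by 0.9 kcal/mol, which counts as about the same, and going from the gas phase to the SMD (solvation model based on density) continuum model of acetonitrile at B3LYP-D3(BJ)/def2-SVP, in electronic energy, moves the barrier, counted from the reactant at its lowest located minimum, by 0.6 kcal/mol, which counts as about the same. Going from the gas phase to a conductor-like polarizable continuum model of toluene at B3LYP-D3(BJ)/def2-SVP, in electronic energy, moves the barrier, counted from the reactant at its lowest located minimum, by 0.5 kcal/mol, which counts as about the same, and going from the gas phase to the SMD (solvation model based on density) continuum model of toluene at B3LYP-D3(BJ)/def2-SVP, in electronic energy, moves the barrier, counted from the reactant at its lowest located minimum, by 0.2 kcal/mol, which counts as about the same.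

The step ends in a reaction energy in electronic energy between the minima at the two ends of the path at B3LYP-D3(BJ)/def2-SVP in the gas phase that comes to 8.6 kcal/mol. The same path shows a reaction energy in electronic energy between the minima at the two ends of the path at ωB97M-V/def2-TZVP//B3LYP-D3(BJ)/def2-SVP in the gas phase that comes to 9.4 kcal/mol.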